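The azide `CC(C)[N:6]=[N+:7]=[N-:1]` carries an isopropyl group on N6, N7 sits in the middle of the chain with the formal positive charge, and N1 at the other end has the formal negative charge and bears no substituent. The alkene `N#C[C:5](C#N)=[CH2:8]` has both cyano groups on C5, while C8 is a bare methylene end with two hydrogens. Drawn in full, the step is `CC(C)[N:6]=[N+:7]=[N-:1].N#C[C:5](C#N)=[CH2:8]>>CC(C)[N:6]1[N:7]=[N:1][C:5](C#N)(C#N)[CH2:8]1`. As drawn, from left to right, this step is a 1,3-dipolar cycloaddition of an azide to an alkene. The drawing asks for two new bonds: N6-C8 forms and N1-C5 forms. So the nitrogen with the isopropyl group goes to the methylene end, and the terminal nitrogen goes to the carbon with both cyano groups. The product `CC(C)[N:6]1[CH2:8][C:5](C#N)(C#N)[N:1]=[N:7]1` is a five-membered ring of N6, N7, N1, C5 and C8, with the isopropyl group still on N6 and both cyano groups still on C5. In that ring N6-N7 drops to a single bond, and C8-C5 drops to a single bond.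

The saddle point and the minima on both sides were optimised at B3LYP-D3(BJ)/def2-SVP. At the saddle point the reacting atoms form a ring of five atoms. What does it cost to get there, and what does the step release? And how far does each figure differ when those structures are taken to other levels as single points? The level is B3LYP-D3(BJ)/def2-SVP in the gas phase, the energies are given in electronic energy and a barrier is counted from the separated molecules, unless something else is named. For the climb to the saddle point, the calculation finds a 7.3 kcal/mol barrier above the separated molecules, in electronic energy at B3LYP-D3(BJ)/def2-SVP in the gas phase. The step as a whole comes to a -18.3 kcal/mol reaction energy between the separate, relaxed molecules of the two sides, in electronic energy at B3LYP-D3(BJ)/def2-SVP in the gas phase.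

From here on the structures stay put and only the level changes. Take a second functional, with the basis set kept for the moment. The climb now comes out as a 9.2 kcal/mol barrier above the separated molecules, in electronic energy at ωB97X-D/def2-SVP//B3LYP-D3(BJ)/def2-SVP in the gas phase. For the step as a whole, the same geometries give a -25.3 kcal/mol reaction energy between the separate, relaxed molecules of the two sides, in electronic energy at ωB97X-D/def2-SVP//B3LYP-D3(BJ)/def2-SVP in the gas phase. With B3LYP-D3(BJ)/def2-SVP as the reference, ωB97X-D/def2-SVP//B3LYP-D3(BJ)/def2-SVP gives a barrier, counted from the separated molecules, that is 1.9 kcal/mol higher, in electronic energy in the gas phase.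

Now keep that second functional and change the basis set. One option brings a 13.5 kcal/mol barrier above the separated molecules, in electronic energy at ωB97X-D/def2-TZVP//B3LYP-D3(BJ)/def2-SVP in the gas phase. Beside it stands a -19.4 kcal/mol reaction energy between the separate, relaxed molecules of the two sides, in electronic energy at ωB97X-D/def2-TZVP//B3LYP-D3(BJ)/def2-SVP in the gas phase. With B3LYP-D3(BJ)/def2-SVP as the reference, ωB97X-D/def2-TZVP//B3LYP-D3(BJ)/def2-SVP gives a barrier, counted from the separated molecules, that is 6.2 kcal/mol higher, in electronic energy in the gas phase.

One basis set remains. Here the saddle point sits at an 11.0 kcal/mol barrier above the separated molecules, in electronic energy at ωB97X-D/6-311+G(d,p)//B3LYP-D3(BJ)/def2-SVP in the gas phase. The two sides of the step are separated by a -22.4 kcal/mol reaction energy between the separate, relaxed molecules of the two sides, in electronic energy at ωB97X-D/6-311+G(d,p)//B3LYP-D3(BJ)/def2-SVP in the gas phase. With B3LYP-D3(BJ)/def2-SVP as the reference, ωB97X-D/6-311+G(d,p)//B3LYP-D3(BJ)/def2-SVP gives a barrier, counted from the separated molecules, that is 3.7 kcal/mol higher, in electronic energy in the gas phase.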